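The question is how high the barriers are on the four paths that join `CO[c:3]1o[cH:4][cH:8][cH:5]1` and `Fc1ccccc1C[CH:6]=[O:7]`, and what goes with them.

Read the structures first. In the first structure a methoxy group sits on C3, and the ring oxygen links C3 to C4, with C5 and C8 completing a ring of five atoms. In the second structure C6 is the aldehyde carbon, doubly bonded to O7, and it carries a hydrogen and a methylene group that bears the fluorophenyl ring.

The two molecules can meet in two ways. On the ortho paths C3-C6 and C4-O7 form, as drawn in `CO[c:3]1o[cH:4][cH:8][cH:5]1.Fc1ccccc1C[CH:6]=[O:7]>>CO[C@@:3]12O[C@@H:4]([CH:8]=[CH:5]1)[O:7][C@@H:6]2Cc1ccccc1F`. On the meta paths C4-C6 and C3-O7 form, as drawn in `CO[c:3]1o[cH:4][cH:8][cH:5]1.Fc1ccccc1C[CH:6]=[O:7]>>CO[C@@:3]12O[C@@H:4]([CH:8]=[CH:5]1)[C@H:6](Cc1ccccc1F)[O:7]2`. On every path the methoxy group stays on C3 and the ring oxygen stays bonded to both C3 and C4. C3 thus ends with three oxygen atoms in the meta products and two in the ortho products. In all four products C5-C8 rises to a double bond, C3-C5 and C4-C8 drop to single bonds, and C6-O7 drops to a single bond. Each pairing comes as an exo path and an endo path, and on all four the reacting atoms form a ring of six atoms at the transition state.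

The forecaster reasoned that the methoxy group on C3 would push electron density to C4 and make it the nucleophilic carbon. It expected the aldehyde carbon C6 to be the electrophilic end of the other molecule. The forecaster reasoned that pairing C4 with C6 would let positive charge develop on C3, stabilised by the methoxy oxygen and the ring oxygen. The forecaster expected that both ortho paths would lie above both meta paths, since they would mismatch this polarisation. The forecaster thought that the fluorophenyl ring would gain contact with the furan on the endo meta path, and that endo meta would come below exo meta. The forecaster expected that the endo ortho path would press the benzyl group against the methoxy group, and that exo ortho would come below endo ortho.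

What follows is electronic energy at ωB97M-V/def2-TZVP on geometries from B3LYP-D3(BJ)/def2-SVP in the gas phase, with each barrier counted from the separated molecules, wherever nothing else is named. Concerning the four barriers, the blind forecast that the barriers would rise in the order the endo meta path, the exo meta path, the exo ortho path and the endo ortho path does not hold: in rising order of the barrier in electronic energy above the separated molecules at ωB97M-V/def2-TZVP//B3LYP-D3(BJ)/def2-SVP in the gas phase: the exo meta path, 12.6 kcal/mol, and the endo meta path, 13.0 kcal/mol, about the same; the endo ortho path, 22.9 kcal/mol; the exo ortho path, 25.8 kcal/mol.

The barrier in electronic energy above the separated molecules at ωB97M-V/def2-TZVP//B3LYP-D3(BJ)/def2-SVP in the gas phase of the endo meta path and that of the exo meta path lie 0.4 kcal/mol apart, which counts as about the same. For this pair, the exo meta path and the endo meta path lie too close to name a winner. Set beside the exo meta path, the barrier in electronic energy above the separated molecules at ωB97M-V/def2-TZVP//B3LYP-D3(BJ)/def2-SVP in the gas phase of the endo ortho path lies 10.3 kcal/mol above that of the exo meta path. The second ortho path comes in as well: the barrier in electronic energy above the separated molecules at ωB97M-V/def2-TZVP//B3LYP-D3(BJ)/def2-SVP in the gas phase of the exo ortho path lies 13.2 kcal/mol above that of the exo meta path.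

What do the transition states look like? Bond orders are Wiberg bond orders in the IAO basis, at B3LYP-D3(BJ)/def2-SVP. The optimised structure on the exo ortho path has lengths of 1.91 Å for C3-C6 and 1.96 Å for C4-O7 at the transition state of the exo ortho path, and there the two forming bonds have made 52% of their change in bond order on average. The endo ortho saddle point shows lengths of 1.94 Å for C3-C6 and 1.99 Å for C4-O7 at the transition state of the endo ortho path, and at this point the two forming bonds have made 50% of their change in bond order on average. The exo meta saddle point comes with lengths of 1.80 Å for C4-C6 and 2.18 Å for C3-O7 at the transition state of the exo meta path, and there the two forming bonds have made 48% of their change in bond order on average. Its endo meta partner brings lengths of 1.81 Å for C4-C6 and 2.15 Å for C3-O7 at the transition state of the endo meta path, and the two forming bonds have made 47% of their change in bond order on average. The transition state is central in all four paths.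

How evenly do the two new bonds grow on each path? In rising order of the synchronicity at the transition state: the exo meta path, 0.57, and the endo meta path, 0.59, about the same; the endo ortho path, 0.82, and the exo ortho path, 0.85, about the same. The meta paths can be taken bond by bond: at the transition state of the exo meta path, C4-C6 is further along than C3-O7, and C4-C6 is further along than C3-O7 at the transition state of the endo meta path.

Now the reaction energies. For the four products, in rising order of the reaction energy in electronic energy between the separate, relaxed molecules of the two sides at ωB97M-V/def2-TZVP//B3LYP-D3(BJ)/def2-SVP in the gas phase: the exo meta path, -8.0 kcal/mol, and the endo meta path, -7.4 kcal/mol, about the same; the endo ortho path, -3.2 kcal/mol; the exo ortho path, -2.1 kcal/mol. Does the reaction energy go along with the barrier here?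

Among the four paths, in every pair that differs in both, the lower barrier in electronic energy above the separated molecules at ωB97M-V/def2-TZVP//B3LYP-D3(BJ)/def2-SVP in the gas phase goes with the lower reaction energy between the separate, relaxed molecules of the two sides.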